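Student: How high is the barrier when these two molecules close a ring, and what does the transition state look like?

The forecaster thought at once of a ring closure in which both new bonds are made within one step. Let me set out what can be read from the drawings, then retell that reasoning, and then go through the calculation item by item.

The names to begin with: partner A is `[CH:8]#[N+:6][NH-:9]`, which bears N6, C8 and N9, and partner B is `[CH2:3]=[CH:1]B(OC)OC`, which bears C1 and C3. In partner A the three atoms C8, N6 and N9 stand in a row, with a formal positive charge on N6 and a formal negative charge on N9. In partner B the vinyl group has C1 bound to boron, which also bears two methoxy groups, and C3 is the free methylene end. In the product C8-C3 is a new bond and N9-C1 is a new bond, so a five-membered ring closes. The whole change is `[CH:8]#[N+:6][NH-:9].COB(OC)[CH:1]=[CH2:3]>>COB(OC)[C@@H:1]1[NH:9][N:6]=[CH:8][CH2:3]1`.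

Now the forecast. The forecaster reasoned that partner A is a nucleophilic reagent whose highest filled orbital would be concentrated on C8. It thought that the empty orbital on boron would draw electron density out of the vinyl group, and that the methoxy groups would quench this pull only in part. It reasoned that the low empty orbital of partner B would therefore have its greatest weight on C3. The contact between C8 and C3 was expected to be the main one, so the forecaster expected the carbon-carbon distance to be the shorter of the two at the transition state. For the barrier, the forecaster argued that reagents like partner A are reactive and that the electronic cost should be small. It expected the free-energy cost to come chiefly from bringing two molecules together and freezing their translations and rotations. The transition state should then come early, with both forming bonds still long.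

Let us turn to the geometry. At the saddle point the reacting atoms form a ring of five atoms, and the optimised structure has C8-C3 measuring 2.31 Å at the transition state. On that carbon-carbon distance, the forecast of 2.20 Å for C8-C3 came out 0.11 Å too short, which counts as a hit. The other new contact is N9-C1 measuring 2.51 Å. The forecast of 2.50 Å for N9-C1 came out 0.01 Å too short, which counts as a hit. For scale, the finished ring has C8-C3 measuring 1.52 Å at the product end of the path and N9-C1 measuring 1.49 Å.

How far have the bonds changed at that point? A convention is needed here: by bond order is meant the Wiberg bond order in the IAO basis, by charge the IAO charge, at B3LYP-D3(BJ)/def2-SVP. With it, C8-C3 stands at 26% of its change in bond order at the transition state, and N9-C1 stands at 18% of its change in bond order. Within partner A the calculation finds C8-N6 with a bond order of 2.14 and N6-N9 with a bond order of 1.48, and within partner B it finds C3-C1 with a bond order of 1.68. As to the mean, on average the two forming bonds stand at 22% of their change in bond order. Regarding the position of the saddle point on the path, the blind forecast that the transition state would be early holds: this is an early transition state.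

A word on charge before the energies: partner A has given up 0.07 e of charge at the transition state, and partner B has taken up 0.07 e of charge at the transition state.

The energies also need a convention: unless something else is named, an energy here is a free energy (low modes after Grimme, 1 M) at ωB97M-V/def2-TZVP on geometries from B3LYP-D3(BJ)/def2-SVP in the gas phase, and a barrier is counted from the separated molecules. The electronic side can be split between the two molecules, and the 9.9 kcal/mol of electronic energy to distort partner A, the 3.6 kcal/mol of electronic energy to distort partner B and the electronic interaction energy of -12.8 kcal/mol between them add up to the barrier of 0.7 kcal/mol in electronic energy above the separated molecules at B3LYP-D3(BJ)/def2-SVP in the gas phase. The ring closure as a whole comes with a -48.3 kcal/mol reaction energy in free energy (low modes after Grimme, 1 M) between the separate, relaxed molecules of the two sides at ωB97M-V/def2-TZVP//B3LYP-D3(BJ)/def2-SVP in the gas phase. What you asked about is the free energy of activation, and here the calculation gives a barrier of 16.4 kcal/mol in free energy (low modes after Grimme, 1 M) above the separated molecules at ωB97M-V/def2-TZVP//B3LYP-D3(BJ)/def2-SVP in the gas phase. The blind forecast of 17.0 kcal/mol for the barrier in free energy (low modes after Grimme, 1 M) above the separated molecules at ωB97M-V/def2-TZVP//B3LYP-D3(BJ)/def2-SVP in the gas phase came out 0.6 kcal/mol too high, which counts as a hit.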